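`FC(F)c1c[cH:3][cH:5][cH:7][c:8]1[O:6][CH2:9][CH:1]=[CH2:2]`

The two bonds to settle here are C7-C2, which has to be made, and O6-C9, which has to be broken, and you can read both off the reaction as drawn: `FC(F)c1c[cH:3][cH:5][cH:7][c:8]1[O:6][CH2:9][CH:1]=[CH2:2]>>FC(F)C1=C[CH:3]=[CH:5][C@H:7]([CH2:2][CH:1]=[CH2:9])[C:8]1=[O:6]`. What do you start from? The reactant, `[CH2:2]=[CH:1][CH2:9][O:6][c:8]1[cH:7][cH:5][cH:3]cc1C(F)F`, is a benzene ring with two neighbouring substituents. C8 carries the oxygen O6, and O6 carries a three-carbon chain, C9, C1 and C2, with its double bond between C1 and C2. The ring carbon on the other side of C8 carries the difluoromethyl group, and C7 carries a hydrogen.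

Where does the chain go? To C7, and through its other end: C2, the methylene end of the reactant, is the atom that binds C7. C9 lets go of O6 and stands as the new methylene end.

What else has to change? Count round the atoms. O6 has lost its carbon, so C8-O6 rises to a double bond and the product has a ring ketone at C8. C7 has gained a carbon and keeps its hydrogen, so C7-C8 drops to a single bond. In the chain, C9-C1 rises to a double bond and C1-C2 drops to a single bond. The change also reaches into the ring: C7-C5 drops to a single bond and C5-C3 rises to a double bond. The six-membered carbon ring of the product is no benzene ring: it holds two carbon-carbon double bonds and the ketone.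

And at the top of the path? At the saddle point C7, C8, O6, C9, C1 and C2 form a six-membered ring in a boat shape, and C7-C5 and C5-C3 lie outside that ring. How high is that saddle point?

No structure was relaxed in a solvent: each number there rests on single points at the gas-phase geometries and is set against the gas phase; energies are electronic, at B3LYP-D3(BJ)/def2-SVP, the barrier counted from the minimum at the reactant end of the path; 0.5 kcal/mol or less counts as about the same. The calculation gives this step a barrier of 34.6 kcal/mol in the gas phase. Keep the saddle point in front of you: C7-C2 forms and O6-C9 breaks in its boat-shaped ring. In the conductor-like model acetonitrile lowers the barrier by 1.3 kcal/mol and toluene lowers it by 0.7 kcal/mol. In SMD acetonitrile lowers the barrier by 0.8 kcal/mol and toluene lowers it by 0.4 kcal/mol: the second counts as about the same as in the gas phase. For each solvent the two continuum models, the conductor-like one and SMD, give barriers within 0.5 kcal/mol of each other. Charges are IAO charges. The labelled atoms are the chain carbons C9, C1 and C2, the oxygen O6, and the ring carbons C8, C7, C5 and C3, and the bonds that change at them are C7-C2, O6-C9, C8-O6, C9-C1, C7-C8, C1-C2, C7-C5 and C5-C3. At the transition state the labelled atoms bear 0.21 e more charge, signs aside, than at the reactant end of the path. Take 100 steps computed alike whose labelled atoms bear over 0.10 e more charge, signs aside, at the transition state: acetonitrile in the conductor-like model lowers the barrier in 71 of them, leaves it about the same in 20 and raises it in 9; this step is among the 71 with the lower barrier; in SMD acetonitrile lowers this step's barrier.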